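I start at the reactant end of the path, with every bond as drawn. The reaction is `CO[C:6]1=[C:4](C)[C@H:9]2CC[C@@H:7]1[C:3]2=[O:5]>>CO[C:6]1=[CH:7]CC[CH:9]=[C:4]1C.[C-:3]#[O+:5]`. As drawn, from left to right, this step is a cheletropic loss of carbon monoxide from a cyclic ketone to a diene.

I read the reactant first. It holds a six-membered carbon ring. C6, C4, C9 and C7 belong to that ring, and two methylene carbons link C9 to C7 on the far side. C3 spans the ring as a bridge of a single atom: it is bonded to C9 and to C7, and it carries O5 as a ketone oxygen. C9 and C7 are the bridgehead carbons, each with one hydrogen. C4 and C6 share the one carbon-carbon double bond. C6 carries the methoxy group. C4 carries the methyl group.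

Now the right-hand side. Two species stand there. One is the ring alone, `CO[C:6]1=[CH:7]CC[CH:9]=[C:4]1C`, with C3 gone. In that ring C6 and C7 share a double bond, and so do C4 and C9. C4 and C6 are joined by a single bond. The methoxy group stays on C6 and the methyl group stays on C4. The other species is carbon monoxide, `[C-:3]#[O+:5]`, made of C3 and O5.

So I can write the list of changes. Two bonds break, C9-C3 and C7-C3. C9-C4 rises to a double bond. C6-C7 rises to a double bond. C4-C6 drops to a single bond. C3-O5 rises to a triple bond.

That settles the structures. Four questions stay open. Where on the path does the transition state lie? How high is it? Does the path run straight through, or does it stop at an intermediate? Where does each breaking bond reach half of its change?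

I fix my terms now. Unless something else is named, an energy here is an electronic energy at B3LYP-D3(BJ)/def2-SVP in the gas phase, and a barrier is counted from the minimum at the reactant end of the path. For the two bonds to C3, bond orders are Wiberg bond orders in the IAO basis.

Now I walk the path. What holds C3 to the ring is C9-C3 and C7-C3, and those two bonds are what I watch. 3% into the stretch of the path in which the bonds change, the electronic energy at B3LYP-D3(BJ)/def2-SVP in the gas phase stands at 10.5 kcal/mol above the minimum at the reactant end of the path; C9-C3 is 1.58 Å long (bond order 0.89), C7-C3 is 1.66 Å long (0.83).

Next I go to the top. The transition state comes at 47% of the stretch of the path in which the bonds change. Judged by how far the bond changes have come, the transition state is central. How high is that top? The calculation gives a barrier in electronic energy above the minimum at the reactant end of the path at B3LYP-D3(BJ)/def2-SVP in the gas phase that comes to 33.6 kcal/mol. Beside it stands a barrier in electronic energy above the minimum at the reactant end of the path at ωB97M-V/def2-TZVP//B3LYP-D3(BJ)/def2-SVP in the gas phase that comes to 37.0 kcal/mol.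

Is there a stop on the way? The path runs in one stage.

Now each breaking bond on its own. C9-C3 reaches half of its change at 46% of the stretch of the path in which the bonds change, and C7-C3 reaches half of its change at 41% of that stretch.

I go on over the top and read the two bonds to C3 once more. C3 and O5 are the pair that leaves, so these lengths are the ones to read. 74% into the stretch of the path in which the bonds change, the electronic energy at B3LYP-D3(BJ)/def2-SVP in the gas phase stands at 25.3 kcal/mol above the minimum at the reactant end of the path; C9-C3 is 2.33 Å long (bond order 0.15), C7-C3 is 2.39 Å long (0.14).

The point at 74% of that stretch is not the path's end: its energy stands 21.0 kcal/mol above the minimum at the product end of the path. The step has a 4.3 kcal/mol reaction energy in electronic energy between the minima at the two ends of the path at B3LYP-D3(BJ)/def2-SVP in the gas phase.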